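One bond has to be made in `N#C[C:9](=[CH2:7])[CH-:6][N+:8]#[C:1]c1cccc(F)c1>>N#C[C:9]1=[CH:6][N:8]=[C:1](c2cccc(F)c2)[CH2:7]1`, and that is C1-C7, between the carbon bearing the fluorophenyl ring and the methylene end of the vinyl group. No bond is drawn as breaking. Beside the new bond, C6-C9 rises to a double bond and C9-C7 drops to a single bond, and C1-N8 is drawn triple on the left and double on the right. In the reactant C6 carries a negative formal charge and N8 a positive one; in the product both atoms are neutral. The product holds a five-membered ring of C1, C7, C9, C6 and N8, with the cyano group still on C9 and the fluorophenyl ring still on C1.

The step drawn here, read from left to right, is a 1,5-electrocyclisation of a C-vinyl nitrile ylide.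

Where do the structures behind the energies come from? The saddle point and the minima on both sides were optimised at B3LYP-D3(BJ)/def2-SVP in the gas phase. Every other level named in this text is a single point on those structures.

How high is the saddle point above the reactant? Energies are given in electronic energy at B3LYP-D3(BJ)/def2-SVP in the gas phase and a barrier is counted from the reactant at its lowest located minimum, unless something else is named. For the closure of C1-C7, the calculation gives a barrier that comes to 10.7 kcal/mol in electronic energy above the reactant at its lowest located minimum at B3LYP-D3(BJ)/def2-SVP in the gas phase.

What do the single points give for that same saddle point? Two of them carry one functional name and differ in basis set. The first of this pair gives a barrier that comes to 11.0 kcal/mol in electronic energy above the reactant at its lowest located minimum at B3LYP/6-31G(d)//B3LYP-D3(BJ)/def2-SVP in the gas phase. Its partner gives a barrier that comes to 12.3 kcal/mol in electronic energy above the reactant at its lowest located minimum at B3LYP/def2-SVP//B3LYP-D3(BJ)/def2-SVP in the gas phase. The third single point brings a new functional name and yields a barrier that comes to 10.1 kcal/mol in electronic energy above the reactant at its lowest located minimum at PBE0-D3(BJ)/def2-SVP//B3LYP-D3(BJ)/def2-SVP in the gas phase. The fourth arrives at a barrier that comes to 11.2 kcal/mol in electronic energy above the reactant at its lowest located minimum at M06-2X/def2-TZVP//B3LYP-D3(BJ)/def2-SVP in the gas phase. The fifth stands at a barrier that comes to 10.5 kcal/mol in electronic energy above the reactant at its lowest located minimum at ωB97X-D/def2-TZVP//B3LYP-D3(BJ)/def2-SVP in the gas phase.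

What separates the reactant from the product, with the ring closed and the formal charges gone? The optimised structures themselves come with a reaction energy of -46.7 kcal/mol in electronic energy between the reactant and the product, each at its lowest located minimum at B3LYP-D3(BJ)/def2-SVP in the gas phase. The pair that opened the series of barriers gives a reaction energy of -47.5 kcal/mol in electronic energy between the reactant and the product, each at its lowest located minimum at B3LYP/6-31G(d)//B3LYP-D3(BJ)/def2-SVP in the gas phase and a reaction energy of -45.2 kcal/mol in electronic energy between the reactant and the product, each at its lowest located minimum at B3LYP/def2-SVP//B3LYP-D3(BJ)/def2-SVP in the gas phase. The third single point has a reaction energy of -53.3 kcal/mol in electronic energy between the reactant and the product, each at its lowest located minimum at PBE0-D3(BJ)/def2-SVP//B3LYP-D3(BJ)/def2-SVP in the gas phase. The fourth has a reaction energy of -50.7 kcal/mol in electronic energy between the reactant and the product, each at its lowest located minimum at M06-2X/def2-TZVP//B3LYP-D3(BJ)/def2-SVP in the gas phase. The series closes with a reaction energy of -52.2 kcal/mol in electronic energy between the reactant and the product, each at its lowest located minimum at ωB97X-D/def2-TZVP//B3LYP-D3(BJ)/def2-SVP in the gas phase.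

How far does each barrier lie from the value at the level of the optimisation? Beginning again with the pair, set against B3LYP-D3(BJ)/def2-SVP, B3LYP/6-31G(d)//B3LYP-D3(BJ)/def2-SVP moves the barrier, counted from the reactant at its lowest located minimum, by 0.3 kcal/mol: the two values count as about the same; both barriers are in electronic energy in the gas phase. For its partner, set against B3LYP-D3(BJ)/def2-SVP, B3LYP/def2-SVP//B3LYP-D3(BJ)/def2-SVP raises the barrier, counted from the reactant at its lowest located minimum, by 1.6 kcal/mol; both barriers are in electronic energy in the gas phase. For the third of the single points, set against B3LYP-D3(BJ)/def2-SVP, PBE0-D3(BJ)/def2-SVP//B3LYP-D3(BJ)/def2-SVP moves the barrier, counted from the reactant at its lowest located minimum, by 0.6 kcal/mol: the two values count as about the same; both barriers are in electronic energy in the gas phase. For the fourth, set against B3LYP-D3(BJ)/def2-SVP, M06-2X/def2-TZVP//B3LYP-D3(BJ)/def2-SVP moves the barrier, counted from the reactant at its lowest located minimum, by 0.5 kcal/mol: the two values count as about the same; both barriers are in electronic energy in the gas phase. The series ends with the fifth, where set against B3LYP-D3(BJ)/def2-SVP, ωB97X-D/def2-TZVP//B3LYP-D3(BJ)/def2-SVP moves the barrier, counted from the reactant at its lowest located minimum, by 0.2 kcal/mol: the two values count as about the same; both barriers are in electronic energy in the gas phase.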